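The forecaster's first thought on seeing these structures was that a nitrile would be a reluctant partner. Let us see what you have on the board. Partner A is `[H]/N=C(\C)[CH:4](C)[NH2:8]`, which bears C4, H8, N8 and H4, and partner B is `C[C:2]#[N:3]`, which bears C2 and N3. Read the drawing with me: C4-H4 breaks and C2-H4 forms, H8-N8 breaks and N3-H8 forms, and the reacting atoms make a ring of six atoms. Meanwhile C4-N8 gains double-bond character, and the triple bond C2-N3 relaxes to a double bond.

How hard should all that be? The forecaster reasoned that the strong, linear triple bond would have to bend toward an imine shape before the new bonds could form. It thought that a nitrile would accept hydrogen less readily than a carbonyl or a polarized alkene, and it expected the barrier to stand above that of a transfer onto an activated acceptor.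

Where should the transition state sit? The forecaster judged that the gain of a conjugated diimine would only partly repay the loss of the triple bond. It expected a step close to thermoneutral or mildly uphill, and that would place the transition state midway.

And what about H8 in flight? The forecaster expected H8-N8 to be stretched and still unbroken at the transition state. It reasoned that N3-H8 would be the longer of the two because the proton transfer would lag behind the hydride transfer onto the more electron-deficient carbon.

Now open the calculation. You are looking at a genuine saddle point, with a single imaginary frequency of 825i cm-1. Take H8 now. It starts on N8 with an H8-N8 distance of 1.02 Å at the reactant end of the path, and the optimised structure has an H8-N8 distance of 1.14 Å at the transition state. The forecast of 1.24 Å for H8-N8 was 0.10 Å too long, which counts as a hit. The new bond to H8 ends up with an N3-H8 distance of 1.03 Å at the product end of the path, and the saddle point holds an N3-H8 distance of 1.48 Å at the transition state. The forecast of 1.36 Å for N3-H8 was 0.12 Å too short.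

What about H4? Between its two carbons you find a C4-H4 distance of 1.55 Å and a C2-H4 distance of 1.26 Å.

Before you ask about progress, fix the yardstick: the bond orders are of Wiberg's kind, in the IAO basis and the charges are IAO charges, at B3LYP-D3(BJ)/def2-SVP. The two bonds between heavy atoms carry C4-N8 with a bond order of 1.34 at the transition state and C2-N3 with a bond order of 2.28. How far along are the four bonds to hydrogen? C2-H4 has made 64% of its change in bond order, and C4-H4 has made 67% of its change in bond order. On the other hydrogen, N3-H8 has made 31% of its change in bond order, and H8-N8 has made 32% of its change in bond order. Along the path the bonds change in one stage. On average the four forming and breaking bonds stand at 48% of their change in bond order at the transition state, beside a synchronicity of 0.77 at the transition state. The blind forecast that the transition state would be central holds: the transition state is central.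

Where does the charge go? Partner A has given up 0.23 e of charge at the transition state, and partner B has taken up 0.23 e of charge at the transition state.

Now to the energies: the level is ωB97M-V/def2-TZVP//B3LYP-D3(BJ)/def2-SVP in the gas phase and the energies are given in electronic energy, unless something else is named; a barrier is counted from the complex of the two partners. Start with the price of reshaping each partner. Partner A asks for 48.9 kcal/mol of electronic energy to distort partner A into its transition-state shape at B3LYP-D3(BJ)/def2-SVP in the gas phase. Partner B asks for 19.2 kcal/mol of electronic energy to distort partner B into its transition-state shape at B3LYP-D3(BJ)/def2-SVP in the gas phase. Their meeting then brings an electronic interaction energy of -38.6 kcal/mol between the two distorted partners at the transition state at B3LYP-D3(BJ)/def2-SVP in the gas phase. The 48.9 kcal/mol of electronic energy to distort partner A, the 19.2 kcal/mol of electronic energy to distort partner B and the electronic interaction energy of -38.6 kcal/mol between them add up to the barrier of 29.5 kcal/mol in electronic energy above the separated molecules at B3LYP-D3(BJ)/def2-SVP in the gas phase. The step as a whole has a reaction energy in electronic energy between the minima at the two ends of the path at ωB97M-V/def2-TZVP//B3LYP-D3(BJ)/def2-SVP in the gas phase that comes to 13.9 kcal/mol. At this level and between these minima, the step is further uphill than the forecaster expected.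

So how high is the climb from the complex? The calculation gives a barrier of 50.8 kcal/mol in electronic energy above the complex of the two partners at ωB97M-V/def2-TZVP//B3LYP-D3(BJ)/def2-SVP in the gas phase. The blind forecast of 34.0 kcal/mol for the barrier in electronic energy above the complex of the two partners at ωB97M-V/def2-TZVP//B3LYP-D3(BJ)/def2-SVP in the gas phase was 16.8 kcal/mol too low.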